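Let us start with what the drawing tells us. Here is the reactant, `C=[C:9]([O:6][C:3](=C)C)[NH2:4]`. C9 carries a terminal methylene group, the amino nitrogen N4 and the ether oxygen O6. On the other side of O6 sits C3, which bears a methyl group and a methylene group of its own. So O6 bridges two vinylic carbons, and N4 hangs on one of them.

Now the products: `C=[C:3](C)[NH2:4]` and `C=[C:9]=[O:6]`. The amino group has changed carbons. Reading the labels, C3-N4 forms, C3-O6 breaks, C9-N4 breaks, and C9-O6 rises to a double bond. The whole step is `C=[C:9]([O:6][C:3](=C)C)[NH2:4]>>C=[C:3](C)[NH2:4].C=[C:9]=[O:6]`. At the saddle point the reacting atoms C3, N4, C9 and O6 form a ring of four atoms.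

What we want to know is how high the barrier of this step stands, and how the number differs when we keep the optimised structures and take single points at other levels. Which of the other levels changes the barrier, which way, and by how much?

We need a convention before any energy goes on the board: the level is B3LYP-D3(BJ)/def2-SVP in the gas phase and the energies are given in electronic energy, unless something else is named; a barrier is counted from the minimum at the reactant end of the path.

We begin with the shifts, taking the levels one after another. Leaving the dispersion correction off while keeping the basis set comes up at the start: in electronic energy in the gas phase, the change from B3LYP-D3(BJ)/def2-SVP to B3LYP/def2-SVP//B3LYP-D3(BJ)/def2-SVP moves the barrier, counted from the minimum at the reactant end of the path, by 0.5 kcal/mol, which counts as about the same. Next in our order, in electronic energy in the gas phase, the change from B3LYP-D3(BJ)/def2-SVP to M06-2X/def2-TZVP//B3LYP-D3(BJ)/def2-SVP raises the barrier, counted from the minimum at the reactant end of the path, by 2.8 kcal/mol. For the remaining level, in electronic energy in the gas phase, the change from B3LYP-D3(BJ)/def2-SVP to ωB97M-V/def2-TZVP//B3LYP-D3(BJ)/def2-SVP moves the barrier, counted from the minimum at the reactant end of the path, by 0.3 kcal/mol, which counts as about the same.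

Now we write the barriers themselves on the board in that order: with the saddle point and the minima on both sides kept as optimised at B3LYP-D3(BJ)/def2-SVP, the barrier in electronic energy above the minimum at the reactant end of the path in the gas phase comes to 57.0 kcal/mol at B3LYP-D3(BJ)/def2-SVP, 57.5 kcal/mol at B3LYP/def2-SVP, 59.8 kcal/mol at M06-2X/def2-TZVP and 56.7 kcal/mol at ωB97M-V/def2-TZVP.

How do the two ends of the path compare in energy? For the geometry's own level we write down a 5.7 kcal/mol reaction energy in electronic energy between the minima at the two ends of the path at B3LYP-D3(BJ)/def2-SVP in the gas phase. Beside it goes a 4.4 kcal/mol reaction energy in electronic energy between the minima at the two ends of the path at B3LYP/def2-SVP//B3LYP-D3(BJ)/def2-SVP in the gas phase. Then comes a 6.6 kcal/mol reaction energy in electronic energy between the minima at the two ends of the path at M06-2X/def2-TZVP//B3LYP-D3(BJ)/def2-SVP in the gas phase. The closing entry on the board is a 4.8 kcal/mol reaction energy in electronic energy between the minima at the two ends of the path at ωB97M-V/def2-TZVP//B3LYP-D3(BJ)/def2-SVP in the gas phase.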